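How far along its path does the saddle point of this step lie, and where does that place it among steps of its own kind?

Let us begin with the groups on and beside the reacting atoms, since the drawing gives us those directly. Here is the reaction, with its reacting atoms labelled: `CCC[C:7](=[O:3])[CH2:4][SiH:2](C)C>>CCC[C:7]([O:3][SiH:2](C)C)=[CH2:4]`.

On the left stands `CCC[C:7](=[O:3])[CH2:4][SiH:2](C)C`, a ketone. Its carbonyl carbon, C7, carries an unbranched propyl chain on one side and the methylene carbon C4 on the other. The oxygen, O3, is bonded to C7 alone. C4 holds two hydrogens and is bonded to the silicon atom, Si2, which in turn bears two methyl groups and one hydrogen. The silicon therefore stands on the carbon next to the carbonyl group, three bonds away from O3 along the chain of atoms.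

On the right stands `[CH2:4]=[C:7](CCC)[O:3][SiH:2](C)C`. Here Si2 is bonded to O3, C7 carries the same propyl chain, and C4 has become a terminal methylene group, doubly bonded to C7.

As drawn, from left to right, this step is a 1,3-shift of a silyl group from carbon to oxygen.

Now let us go through the changes one bond at a time. Si2-O3 forms. Si2-C4 breaks. C4-C7 rises to a double bond. C7-O3 drops to a single bond. That makes four bonds to keep in view, on a set of four atoms: Si2, O3, C4 and C7.

Everything else in the drawing stays where it is. The two methyl groups and the hydrogen remain on Si2, and they travel with it from carbon to oxygen. The propyl chain remains on C7, and the two hydrogens remain on C4. Reactant and product are isomers, and neither carries a formal charge. The one group that changes its point of attachment is the silyl group.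

So the questions for the saddle point are these. How long are the bond being made and the bond being broken there, and what bond orders do they have? How far have they come between the two ends of the path? And how does that compare with other steps of the same class, and with steps of other classes?

At B3LYP-D3(BJ)/def2-SVP in the gas phase: electronic energies, counted from the minimum at the reactant end of the path; a bond's progress is the share made of its change in Wiberg bond order between the path's two ends. The step has a barrier of 34.5 kcal/mol and a reaction energy of -6.7 kcal/mol. The saddle point has Si2-O3 at 1.96 Å (bond order 0.42) and Si2-C4 at 2.29 Å (bond order 0.38). The 136 steps of its class, computed alike, have a median of 54% for how far the two forming and breaking bonds have come at the saddle point, and eight of ten lie between 52% and 55%; here it is 55% on the mean: this step lies at the upper edge of that span, within a point of its end. Halved at the median of their reaction energies, -7.9 kcal/mol, these steps show a median of 53% at the saddle points of the more downhill half and of 54% in the other half: within a point of each other: in this class the two halves do not part; this step is of the less downhill half. Its class beside two others computed alike, in the order of their median reaction energies; each gives that median and the median of how far the bonds have come at the saddle points: a reduction of a carbonyl group by a borane (hydride from boron to carbon), 143 steps: -41.0 kcal/mol, 31%; a 1,3-dipolar cycloaddition of an azimine to an alkene, 202 steps: -29.3 kcal/mol, 39%; this step's class, 136 steps: -7.9 kcal/mol, 54%. On a next step of this step's class allow for 2 points to either side of the class's median: eight of ten or more of its steps lie within that.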